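Consider the fragmentation `[H]/N=[C:4]1\C[NH:9][CH2:5][N:7]1O>>O[N:7]=[CH2:5].[H]/N=[C:4]1\C[NH:9]1`, in which the five-membered ring of `[H]/N=[C:4]1\C[NH:9][CH2:5][N:7]1O` gives `[CH2:5]=[N:7]O` and the three-membered ring `[H]/N=[C:4]1\C[NH:9]1`. How high is the barrier, and which of N9-C4 and C5-N9 is further along at the transition state? Unless something else is named, an energy here is an electronic energy at B3LYP-D3/TZVP in the gas phase, and a barrier is counted from the reactant as the data set optimised it on its own. The energies are the RGD1 data set's own, at B3LYP-D3/TZVP; the set assigned the saddle point to this reaction with a trained classifier and reports no path followed from it at a DFT level; bond orders and charges are ours, at B3LYP-D3(BJ)/def2-SVP on the data set's geometries.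

The solution begins with the drawn structures. In the reactant, C4 carries the exocyclic imine nitrogen and is bonded within the ring to N7, which bears the hydroxyl group, and to a methylene carbon. That methylene carbon is bonded to N9, and C5 sits between N9 and N7. In the products, C5 and N7 belong to one molecule while C4, the methylene carbon and N9 make up a ring of three atoms. Reading the two sides against each other, N7-C4 breaks and C5-N9 breaks, N9-C4 forms, and C5-N7 rises to a double bond. The four reacting atoms, C4, N7, C5 and N9, make a ring of four at the saddle point.

What does this ring look like at the saddle point? The geometry has N9-C4 at 1.51 Å and N7-C4 at 2.03 Å and C5-N9 at 1.76 Å at the transition state.

How far has each bond come there? For what follows, charges are IAO charges and bond orders are Wiberg bond orders in the IAO basis, at B3LYP-D3(BJ)/def2-SVP on the data set's geometries. Around the ring of four the calculation gives a bond order of 0.82 for N9-C4 at the transition state, a bond order of 0.34 for N7-C4 and a bond order of 0.59 for C5-N9. The fourth side of the ring shows a bond order of 1.29 for C5-N7. Expressed as shares of the change between reactant and product, N9-C4 has made 73% of its change in bond order, and C5-N9 has made 42% of its change in bond order. For the pair that the problem asks about, the calculation finds that at the transition state, N9-C4 is further along than C5-N9. These shares describe the one structure at the saddle point and nothing else.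

Where does the saddle point stand between the two sides? On average, the three forming and breaking bonds have made 62% of their change in bond order on average at the transition state, and the transition state is late.

How high is the climb? The calculation gives a 90.7 kcal/mol barrier in electronic energy at B3LYP-D3/TZVP in the gas phase (above the reactant as the data set optimised it on its own). What do the products cost? The calculation gives a reaction energy of 45.1 kcal/mol in electronic energy at B3LYP-D3/TZVP in the gas phase (between the molecules of the two sides, each as the data set optimised it on its own). The back reaction, in which the two product molecules combine, faces a reverse barrier of 45.6 kcal/mol in electronic energy at B3LYP-D3/TZVP in the gas phase (above the separate products, each as the data set optimised it on its own).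

The answer: a barrier of 90.7 kcal/mol in electronic energy at B3LYP-D3/TZVP in the gas phase (above the reactant as the data set optimised it on its own); N9-C4 further along than C5-N9 at the transition state.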